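What can be read off before any number arrives? Take the drawing alone: `CC(C)C[CH2:1][C:4]([N-:6][O:8][C:7](C)=O)=[O:9]>>C[C:7](=O)[O-:8].CC(C)C[CH2:1][N:6]=[C:4]=[O:9]`. On the left, N6 carries the negative charge and has two neighbours. One is the carbonyl carbon C4, which bears O9 and an alkyl chain that ends in the methylene carbon C1. The other is O8, which is joined to the acetyl carbon C7. On the right, N6 is joined to C1 and doubly bonded to C4, C4 is doubly bonded to O9, and O8 has become a charged oxygen of the carboxylate ion.

As drawn, from left to right, this step is a Lossen rearrangement of an O-acyl hydroxamate anion to an isocyanate and a carboxylate ion.

Which bonds have to change? C1-C4 breaks, N6-O8 breaks and C1-N6 forms, so two bonds break and one forms. What would one expect from these groups alone? The forecaster reasoned that the nitrogen anion would push electron density into the breaking N6-O8 bond. The forecaster thought that the departing oxygen would be stabilised as part of a carboxylate. The forecaster reasoned that a good leaving group would help the barrier and that a primary alkyl carbon would migrate less readily than an aryl group. The forecaster pictured N6-O8 strongly stretched at the transition state and the new C1-N6 bond only partly formed. It expected the nitrogen-oxygen cleavage to run ahead of the carbon-nitrogen formation.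

That is argument, and three lengths have to be known before it can be tested. The saddle point, which has a single imaginary frequency of 513i cm-1, shows 2.05 Å for C1-N6 and 1.73 Å for C1-C4 and 2.20 Å for N6-O8 at the transition state. The reactant end supplies the yardstick for the bonds that break, with C1-C4 at 1.53 Å at the reactant end of the path and N6-O8 at 1.46 Å. The bond that forms is judged against C1-N6 at 1.44 Å at the product end of the path.

The blind forecast of 2.05 Å for C1-N6 at the transition state was exactly right, which counts as a hit. On the breaking bond to O8, the forecast of 1.90 Å for N6-O8 was 0.30 Å too short.

Lengths of different bonds still need a common scale, so how far has each bond come? Bond orders are Wiberg bond orders in the IAO basis and charges are IAO charges, at B3LYP-D3(BJ)/ma-def2-SVP (with p functions on hydrogen). N6-O8 stands at 75% of its change in bond order at the transition state, and C1-N6 stands at 31% of its change in bond order. C1-C4 stands at 41% of its change in bond order. The blind forecast that N6-O8 would be further along than C1-N6 at the transition state holds: N6-O8 is further along than C1-N6 at the transition state. What remains of the two bonds that break? The bond order of C1-C4 at the transition state, 0.57, is larger than that of N6-O8, 0.22.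

Has the isocyanate begun to show at C4? The saddle point has C4-N6 with a bond order of 1.75 at the transition state and C4-O9 with a bond order of 1.59.

One point on the path proves little about the rest of it, so what about the sequence? Along the reaction coordinate, along the path C1-N6 lags behind N6-O8, and along the path C1-C4 lags behind N6-O8. Does the path pause anywhere? Along the path the bonds change in one stage. Where between reactant and product does the saddle point lie? On average the three forming and breaking bonds stand at 49% of their change in bond order at the transition state, and the transition state is central.

Which atoms change their charge on the way up? The calculation places O8 with a charge of -0.29 e at the reactant end of the path and O8 with a charge of -0.60 e at the transition state. For the nitrogen it has N6 with a charge of -0.41 e at the reactant end of the path and N6 with a charge of -0.30 e at the transition state.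

Only now can the height be asked about. What follows is electronic energy at PBE0-D3(BJ)/def2-TZVP on geometries from B3LYP-D3(BJ)/ma-def2-SVP (with p functions on hydrogen) in a conductor-like polarizable continuum model of water wherever nothing else is named, with each barrier counted from the minimum at the reactant end of the path; the geometries were optimised in that medium too. The climb to the saddle point comes out as a barrier in electronic energy above the minimum at the reactant end of the path at PBE0-D3(BJ)/def2-TZVP//B3LYP-D3(BJ)/ma-def2-SVP (with p functions on hydrogen) in a conductor-like polarizable continuum model of water that comes to 28.3 kcal/mol. The blind forecast of 21.0 kcal/mol for the barrier in electronic energy above the minimum at the reactant end of the path at PBE0-D3(BJ)/def2-TZVP//B3LYP-D3(BJ)/ma-def2-SVP (with p functions on hydrogen) in a conductor-like polarizable continuum model of water was 7.3 kcal/mol too low.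

And where does the step end? The calculation closes the path with a reaction energy of -30.6 kcal/mol in electronic energy between the minima at the two ends of the path at PBE0-D3(BJ)/def2-TZVP//B3LYP-D3(BJ)/ma-def2-SVP (with p functions on hydrogen) in a conductor-like polarizable continuum model of water.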